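Two bonds have to be made in `Clc1ccc([CH:1]=[N+:9]=[N-:3])cc1.C[C:2]#[C:4]C=O>>C[C:2]1=[C:4](C=O)[C@@H:1](c2ccc(Cl)cc2)[N:9]=[N:3]1`: C1-C4 and N3-C2. Neither exists on the left of the drawing, and both stand on the right. C1-C4 joins the diazo carbon to the alkyne carbon that carries the aldehyde group. N3-C2 joins the end nitrogen of the diazo chain to the alkyne carbon that carries the methyl group.

Other bonds are redrawn too. C1 is doubly bonded to N9 in `[N-:3]=[N+:9]=[CH:1]c1ccc(Cl)cc1`, and C1-N9 drops to a single bond. C4-C2 is a triple bond in `C[C:2]#[C:4]C=O` and a double bond in `C[C:2]1=[C:4](C=O)[C@@H:1](c2ccc(Cl)cc2)[N:9]=[N:3]1`. N3-N9 is drawn as a double bond on both sides. Nothing falls away: every atom of the two reactants stays in the product. C1 keeps its hydrogen and its chlorophenyl ring, and in the product C1, C4, C2, N3 and N9 make up a five-membered ring.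

The step drawn here, read from left to right, is a 1,3-dipolar cycloaddition of a diazo compound to an alkyne.

Two conventions apply from here on. Here the level is B3LYP-D3(BJ)/def2-SVP in the gas phase, energies are told in electronic energy and a barrier is measured from the complex of the two partners, save where something else is named. By bond order is meant the Wiberg bond order in the IAO basis.

Where on the path does the transition state lie? In the calculation, the transition state lies at 33% of the stretch of the path in which the bonds change.

How far apart do C1 and C4 stand there, and N3 and C2? In the computed structure, the point at 33% of the stretch of the path in which the bonds change has an electronic energy at B3LYP-D3(BJ)/def2-SVP in the gas phase of 16.7 kcal/mol above the complex of the two partners, with 2.21 Å for C1-C4 (bond order 0.29), 2.33 Å for N3-C2 (0.25).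

How high is the climb to the transition state? The calculation gives a barrier of 16.7 kcal/mol at B3LYP-D3(BJ)/def2-SVP in the gas phase, in electronic energy, above the complex of the two partners. Beside it stands a barrier of 17.4 kcal/mol at ωB97M-V/def2-TZVP//B3LYP-D3(BJ)/def2-SVP in the gas phase, in electronic energy, above the complex of the two partners.

Is this transition state early or late? Early or late is judged here by the bond orders: on average the two forming bonds have come 26% of their way at the transition state (early under 40%, late over 60%), which makes it early; the place on the way, in per cent of the stretch, is a second measure.

Along the path the bonds change in one stage.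

Where do C1 and C4, and N3 and C2, stand towards the close of the stretch? Along the computed path, the point at 97% of the stretch of the path in which the bonds change has an electronic energy at B3LYP-D3(BJ)/def2-SVP in the gas phase of 32.4 kcal/mol below the complex of the two partners, with 1.55 Å for C1-C4 (bond order 0.96), 1.57 Å for N3-C2 (0.97).

The path goes on beyond the point at 97% of that stretch: the energy there is still 10.7 kcal/mol above the minimum at the product end of the path. For the whole step, the calculation finds a reaction energy of -43.1 kcal/mol at B3LYP-D3(BJ)/def2-SVP in the gas phase, in electronic energy, between the minima at the two ends of the path. On the same geometries the more reliable ωB97M-V/def2-TZVP gives this step a reaction energy of -50.1 kcal/mol.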